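`c1[cH:3][cH:6][n:4][nH:5]1`

A: Start with what both reactions share. Each has a five-membered ring with two adjacent nitrogen atoms, N4 and N5, and N5 carries its own hydrogen. In each, H3 leaves C3 and goes to the neighbouring ring carbon C6. The bond C3-H3 breaks and the bond C6-H3 forms. As drawn, the product has a formal positive charge on C3 and a formal negative charge on N4. The parent reaction is `c1[cH:3][cH:6][n:4][nH:5]1>>C1=[C+:3][CH2:6][N-:4][NH:5]1`.

B: And the one change?

A: The group on C6. The hydrogen member is `[cH:3]1[cH:6][n:4][nH:5]c1`, the amino member is `N[c:6]1[cH:3]c[nH:5][n:4]1`. The amino group stands on the very atom that receives H3, next to N4 and next to C3.

B: Then my questions are these. What does the change do to the barrier? How long are the two bonds to H3 at each saddle point? What charge sits on C6?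

A: The convention comes before the energies: barriers are counted from the minimum at the reactant end of the path; unless something else is named they are given in electronic energy, in the gas phase, at ωB97M-V/def2-TZVP//B3LYP-D3(BJ)/def2-SVP. With that settled, from the hydrogen member to the amino member the barrier in electronic energy above the minimum at the reactant end of the path at ωB97M-V/def2-TZVP//B3LYP-D3(BJ)/def2-SVP in the gas phase goes up by 4.3 kcal/mol, from 85.8 kcal/mol to 90.1 kcal/mol.

B: The group stands on C6. What of the bond made there, C6-H3?

A: Before any charge is named: the charges are IAO charges and the bond orders are of Wiberg's kind, in the IAO basis, at B3LYP-D3(BJ)/def2-SVP. For that bond, the two members are about the same in the C6-H3 distance and the charge on C3, all at the transition state.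

B: Now the bond on the other side of H3, C3-H3.

A: Here the optimised structures differ: C3-H3 at the transition state of the hydrogen member, 1.56 Å, is shorter than that bond at the transition state of the amino member, 1.75 Å.

B: Within each member, which of the two bonds has come further?

A: In the parent, C3-H3 and C6-H3 are about equally far along at the transition state of the hydrogen member. For the substituted ring, at the transition state of the amino member, C3-H3 and C6-H3 are about equally far along. On the position along the path, the transition state is late in both members.

B: What about the charges on the atoms that the amino group touches?

A: On the carbon that bears the group, the charge on C6 at the transition state of the amino member, 0.09 e, is more positive than that at the transition state of the hydrogen member, -0.15 e. On the migrating atom, the charge on H3 at the transition state of the hydrogen member, 0.26 e, is more positive than that at the transition state of the amino member, 0.23 e.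

B: Where does each step end?

A: At the product minima, the reaction energy in electronic energy between the minima at the two ends of the path at ωB97M-V/def2-TZVP//B3LYP-D3(BJ)/def2-SVP in the gas phase for the hydrogen member, 82.3 kcal/mol, is lower than that for the amino member, 89.8 kcal/mol.

B: Back to the saddle points. Which C3-H3 distance goes with which barrier in this pair?

A: In this pair the lower barrier in electronic energy above the minimum at the reactant end of the path at ωB97M-V/def2-TZVP//B3LYP-D3(BJ)/def2-SVP in the gas phase goes with the shorter C3-H3 distance at the transition state.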